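Notes to self, start from the drawing: `C[C@H:6]1[CH:2]=[C:8](c2ncco2)[CH2:7][N:4]=[N:1]1>>C/[CH:6]=[CH:2]/[C:8](c1ncco1)=[CH2:7].[N:4]#[N:1]`. C6 carries a methyl group and one hydrogen, C7 is a methylene, and C8, bonded to C7, carries an oxazole ring through the ring carbon that lies between its nitrogen and its oxygen.

As drawn, from left to right, this step is a retro-Diels-Alder loss of dinitrogen from a 3,6-dihydropyridazine to a diene.

The reactant is a single six-membered ring holding four carbons and two neighbouring nitrogens. Its two double bonds are C2-C8 and N4-N1, and C6 is a stereocentre as drawn. The product side has two molecules: an open-chain diene whose four-carbon backbone runs C6, C2, C8, C7, and dinitrogen, made of N4 and N1 alone. Two bonds break: C6-N1 and C7-N4. No pair of atoms that was apart in the ring is joined on the product side. C6-C2 rises to a double bond and C8-C7 rises to a double bond, while C2-C8 drops to a single bond. N4-N1 rises to a triple bond. The stereocentre at C6 is gone, and the new C6-C2 double bond is drawn trans, with the methyl group on C6 opposite C8.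

The geometries come from B3LYP-D3(BJ)/def2-SVP and stay the same at both levels; each reaction energy is taken between the separate, relaxed molecules of the two sides; the comparison is of electronic energies in the gas phase. At B3LYP/def2-SVP this step's reaction energy is -33.5 kcal/mol; at B3LYP-D3(BJ)/def2-SVP it is -29.4 kcal/mol; the shift is +4.1 kcal/mol. Among the 345 steps counted for this class, shifts run from +3.3 kcal/mol to +5.6 kcal/mol in eight cases of ten, with a median of +3.9 kcal/mol; this step is among those counted and lies inside that span. On a further step of the class, add 3.9 kcal/mol to the value at B3LYP/def2-SVP, and the result estimates its reaction energy at B3LYP-D3(BJ)/def2-SVP, with a margin of 1.7 kcal/mol, as far as that span reaches from the median; the margin tells how well the one level can stand in for the other in this class, not how accurate either is. Applied to this step, the rule turns -33.5 kcal/mol into -29.6 kcal/mol (plus 3.9 kcal/mol); the value computed at B3LYP-D3(BJ)/def2-SVP is -29.4 kcal/mol; the difference, 0.2 kcal/mol, is inside the margin.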